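`C/[CH:5]=[N:4]/[H].[H]/[N:3]=[N:1]\N`

Notes to self, double hydrogen transfer. Bonds first: N1-H5 forms and N3-H4 forms, while C5-H5 breaks and N4-H4 breaks. The whole step is `C/[CH:5]=[N:4]/[H].[H]/[N:3]=[N:1]\N>>C[C:5]#[N:4].N[NH:1][NH2:3]`.

Reading the structures. The imine `C/[CH:5]=[N:4]/[H]` carries H5 on C5 and H4 on N4, two neighbouring atoms joined by a double bond. The partner `[H]/[N:3]=[N:1]\N` has a nitrogen-nitrogen double bond, N1 to N3, with an amino group on N1. Both hydrogens leave the imine and end up across that double bond. In the drawn products C5-N4 rises to a triple bond, giving the nitrile `C[C:5]#[N:4]`. N1-N3 drops to a single bond, giving the chain of three nitrogens `N[NH:1][NH2:3]`. At the saddle point the reacting atoms N1, H5, C5, N4, H4 and N3 form a ring of six atoms.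

Open questions for these notes. How high is the barrier for handing over both hydrogens? What is the energy balance between the two sides? And what number does each other level put on the same optimised structures?

Convention before any energy: the level is B3LYP-D3(BJ)/def2-SVP in the gas phase and the energies are given in electronic energy, unless something else is named; a barrier is counted from the separated molecules.

For the climb to the saddle point the calculation finds a barrier in electronic energy above the separated molecules at B3LYP-D3(BJ)/def2-SVP in the gas phase that comes to 33.1 kcal/mol. The balance of the two sides comes out as a reaction energy in electronic energy between the separate, relaxed molecules of the two sides at B3LYP-D3(BJ)/def2-SVP in the gas phase that comes to -0.4 kcal/mol.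

Now the same functional with the dispersion term left off. That single point has a barrier in electronic energy above the separated molecules at B3LYP/def2-SVP//B3LYP-D3(BJ)/def2-SVP in the gas phase that comes to 36.6 kcal/mol. As for the term itself, at B3LYP-D3(BJ)/def2-SVP, in electronic energy, the D3(BJ) dispersion term lowers the barrier, counted from the separated molecules, by 3.5 kcal/mol. The two sides are then separated by a reaction energy in electronic energy between the separate, relaxed molecules of the two sides at B3LYP/def2-SVP//B3LYP-D3(BJ)/def2-SVP in the gas phase that comes to -0.7 kcal/mol.

Next level by name. Computed here is a barrier in electronic energy above the separated molecules at M06-2X/def2-TZVP//B3LYP-D3(BJ)/def2-SVP in the gas phase that comes to 42.5 kcal/mol. Against the geometry's own level, in electronic energy in the gas phase, the change from B3LYP-D3(BJ)/def2-SVP to M06-2X/def2-TZVP//B3LYP-D3(BJ)/def2-SVP raises the barrier, counted from the separated molecules, by 9.5 kcal/mol. The balance at this level is a reaction energy in electronic energy between the separate, relaxed molecules of the two sides at M06-2X/def2-TZVP//B3LYP-D3(BJ)/def2-SVP in the gas phase that comes to -7.4 kcal/mol.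

Final level of the set. The single points yield a barrier in electronic energy above the separated molecules at ωB97M-V/def2-TZVP//B3LYP-D3(BJ)/def2-SVP in the gas phase that comes to 44.1 kcal/mol, and beside it stands a reaction energy in electronic energy between the separate, relaxed molecules of the two sides at ωB97M-V/def2-TZVP//B3LYP-D3(BJ)/def2-SVP in the gas phase that comes to -5.6 kcal/mol. For the shift, in electronic energy in the gas phase, the change from B3LYP-D3(BJ)/def2-SVP to ωB97M-V/def2-TZVP//B3LYP-D3(BJ)/def2-SVP raises the barrier, counted from the separated molecules, by 11.0 kcal/mol.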